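In `NO[C:1](N)([OH:3])[CH2:6]O>>O[CH3:6].NO[C:1](N)=[O:3]`, four groups sit on C1 of the reactant `NO[C:1](N)([OH:3])[CH2:6]O`: an amino group, an aminooxy group bound through its oxygen, the hydroxyl group made up of O3 and H3, and a hydroxymethyl group whose carbon is C6. Its class: steps of two public data sets, computed anew, in which bonds between the same elements form, break and change their order in the same pattern.

C1 thus carries three heteroatoms, two oxygens and one nitrogen, and a single carbon neighbour. C6 is a methylene carbon with a hydroxyl group of its own, and the oxygen of that group stays outside the set of reacting atoms. The amino group and the aminooxy group on C1 also stand outside that set, and each keeps its bond to C1 through the step. The drawing of the reactant has no ring and no formal charge, and every bond in it is single.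

One molecule gives two here. The C6-C1 bond breaks, and this is the only carbon-carbon bond in the reactant. The H3-O3 bond breaks as well, and H3 ends up on C6, where C6-H3 is the new bond. C1-O3 rises to a double bond. At the saddle point, the reacting atoms C1, O3, H3 and C6 form a ring of four atoms. C6 now bears three hydrogens and its hydroxyl group, which makes the first product methanol, `CO`. C1 now bears a carbonyl oxygen, O3, beside its amino and aminooxy groups, which makes the second product the carbamate `NOC(N)=O`.

Barriers from the minimum at the reactant end of the path, in electronic energy, in the gas phase, on geometries optimised at B3LYP-D3(BJ)/def2-SVP. This step's barrier is 64.7 kcal/mol at B3LYP/def2-SVP and 64.3 kcal/mol at B3LYP-D3(BJ)/def2-SVP: it moves by -0.4 kcal/mol. That move has a median of 0.0 kcal/mol in its class (194 steps computed alike) and runs from -0.4 kcal/mol to +0.4 kcal/mol in eight of ten: this step lies at the lower edge of that span. Between B3LYP/def2-SVP and B3LYP-D3(BJ)/def2-SVP the class's median move is small, 0.0 kcal/mol: on a next step of this class computed alike it is the allowance that counts: 0.4 kcal/mol around the barrier at B3LYP/def2-SVP with the median added, as in eight of ten or more of these steps. This step's own sum, 64.7 kcal/mol, misses its barrier at B3LYP-D3(BJ)/def2-SVP by 0.4 kcal/mol: within the allowance; without the median added the miss is 0.4 kcal/mol; this step is itself among the 194 steps counted.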